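Two bonds to make and two to break, all read straight from the drawn reaction `FC(F)[CH2:5][OH:4].C1CC[C:7](=[O:9])C1>>FC(F)[CH:5]=[O:4].C1CC[CH:7]([OH:9])C1`: H5-C7 and H4-O9 form, H5-C5 and O4-H4 break. The left side holds two molecules. One is `OCC(F)F`, a two-carbon alcohol with a difluoromethyl group on the carbon that bears the hydroxyl group. The other is `O=C1CCCC1`, cyclopentanone, a ring of five carbons with one carbonyl group. The right side holds `O=CC(F)F`, an aldehyde that carries the same difluoromethyl group, and `OC1CCCC1`, cyclopentanol, the same ring of five carbons, now with a hydroxyl group and a hydrogen on the old carbonyl carbon.

As drawn, from left to right, this step is an uncatalysed transfer of two hydrogens from an alcohol to a carbonyl group.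

Mark up the alcohol partner and start at C5, the carbon that gives up H5. C5 bears O4, which carries H4. It also bears a second hydrogen, which stays where it is, and the difluoromethyl carbon. The two fluorines therefore stand one carbon away from C5 and on neither of the reacting atoms themselves. The hydrogen on the difluoromethyl carbon stays in place as well.

Now the ketone partner. C7 is the carbonyl carbon and O9 its oxygen. C7 is flanked by two ring methylene groups and carries no other substituent. The four other ring carbons are all methylene groups, and each of them keeps its bonds as drawn.

Follow the two moving hydrogens. H5 travels from C5 to C7, and H4 travels from O4 to O9. On the alcohol side, C5-O4 rises to a double bond, and the new aldehyde carbon C5 keeps its difluoromethyl group and its remaining hydrogen. On the ketone side, C7-O9 drops to a single bond, O9 now carries the former H4, and C7 carries the former H5 while staying bonded to both ring methylene groups. All four bonds named at the outset change in the same step. The reacting set is six atoms: C5, O4, H5, H4, C7 and O9.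

Counted from the complex of the two partners, the energies are electronic, at B3LYP-D3(BJ)/def2-SVP in the gas phase; how far a bond has come is measured by the share made of its change in Wiberg bond order from end to end of the path. This step's barrier is 39.7 kcal/mol and its reaction energy +23.7 kcal/mol. The saddle point has H5-C7 at 1.35 Å (bond order 0.44), H4-O9 at 1.10 Å (bond order 0.54), H5-C5 at 1.32 Å (bond order 0.48) and O4-H4 at 1.31 Å (bond order 0.33). On the mean the four forming and breaking bonds have come 54% of their way at the saddle point; the 40 steps of its class computed alike show a median of 51%, eight of ten between 47% and 54%: this step lies at the upper edge of that span, within a point of its end. Of these steps the half with a reaction energy of +5.8 kcal/mol or under has its saddle points at a median of 50%, the other half at 53%: in this class the bonds have come less far at the saddle points of the less uphill steps; this step is of the more uphill half. Three classes computed alike, in the order of their median reaction energies, each with that median and with the median of how far the bonds have come at its saddle points: an intramolecular Diels-Alder reaction, 333 steps: -36.3 kcal/mol, 35%; a transfer of two hydrogens from an amine borane to a carbonyl group, 148 steps: -16.1 kcal/mol, 38%; this step's class, 40 steps: +5.8 kcal/mol, 51%. On a next step of this step's class allow for 4 points to either side of the class's median: eight of ten or more of its steps lie within that; less far the less uphill that next step is.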